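First thing the forecaster thought on seeing `C[C:8]#[N+:6][CH2-:5].CCC(=O)/[CH:4]=[CH:1]/C>>CCC(=O)[C@H:4]1[CH2:5][N:6]=[C:8](C)[C@@H:1]1C`: a ring of five atoms with nitrogen in it should close here. The step drawn here, read from left to right, is a 1,3-dipolar cycloaddition of a nitrile ylide to an alkene. Partner A is `[CH2-:5][N+:6]#[C:8]C`, which bears C5, N6 and C8, and partner B is `C/[CH:1]=[CH:4]/C(=O)CC`, which bears C1 and C4.

Reading the drawing for myself: in partner A, C5 is the terminal carbon with the formal negative charge, N6 carries the formal positive charge, and C8 bears a methyl group. In partner B, C1 bears a methyl group, C4 bears the carbonyl group, and C1-C4 is the double bond. Two bonds form, C8-C1 and C5-C4, while C1-C4 drops to a single bond and N6-C8 drops from a triple to a double bond.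

The forecaster expected a strongly exothermic step with a fairly low barrier and an early transition state. Both new bonds should be long at that point. The forecaster pictured partner A as a high-lying, electron-rich dipole and partner B as electron-poor. The main interaction should run from a filled orbital of partner A, which the forecaster took to be concentrated on C5 (probably a mistake, as in such a nitrile ylide it is usually largest on the nitrile carbon, C8), into the empty orbital of partner B. The forecaster reasoned that the carbonyl group would pull that empty orbital toward C1. From its probably mistaken premise about C5, the forecaster judged that C5 meeting C4 and C8 meeting C1 would be a less natural pairing, so it expected the barrier to be somewhat raised. The forecaster reasoned that C5-C4 should be the shorter forming bond because C5 would carry the negative charge and the carbonyl group next to C4 could take up electron density, here mistakenly treating C4 as the alkene's electrophilic carbon, which in this enone is C1. The forecaster thought C8-C1 would stay longer because of the methyl group on C1 and because, on its probably mistaken premise about the filled orbital, C8 would be the less reactive end.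

Now the calculation. The saddle point is the one with the carbonyl group s-cis to the C1-C4 double bond, and it has a single imaginary frequency of 174i cm-1. Taking the bonds one at a time, the optimised structure has a C8-C1 distance of 2.33 Å at the transition state. The forecast of 2.50 Å for C8-C1 is 0.17 Å longer than the calculated value. The other forming bond comes out with a C5-C4 distance of 2.88 Å. The forecast of 2.25 Å for C5-C4 is 0.63 Å shorter than the calculated value. For scale, the finished ring has a C8-C1 distance of 1.52 Å at the product end of the path and a C5-C4 distance of 1.56 Å.

A convention for my later self: bond orders are Wiberg bond orders in the IAO basis and charges are IAO charges, at B3LYP-D3(BJ)/def2-SVP. The saddle point carries a C8-C1 bond order of 0.24 at the transition state and a C5-C4 bond order of 0.11. The two bonds of the partners stand at a C1-C4 bond order of 1.59 and a C5-N6 bond order of 1.51. C8-C1 has made 22% of its change in bond order, and C5-C4 has made 10% of its change in bond order. On average the two forming bonds stand at 16% of their change in bond order. The blind forecast that the transition state would be early holds: this is an early transition state.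

Next, the orbitals. The calculation places the HOMO of partner A at -5.3 eV at B3LYP-D3(BJ)/def2-SVP and the LUMO of partner B at -1.5 eV at B3LYP-D3(BJ)/def2-SVP. The gap from the HOMO of partner A to the LUMO of partner B at B3LYP-D3(BJ)/def2-SVP, 3.9 eV, is smaller than the gap from the HOMO of partner B to the LUMO of partner A at B3LYP-D3(BJ)/def2-SVP, 6.5 eV. Then the electrons themselves: partner A has given up 0.21 e of charge at the transition state, and partner B has taken up 0.21 e of charge at the transition state.

Energies now. Energies are given in electronic energy at ωB97M-V/def2-TZVP//B3LYP-D3(BJ)/def2-SVP in the gas phase and a barrier is counted from the complex of the two partners, unless something else is named. The electronic distortion energy of partner A at B3LYP-D3(BJ)/def2-SVP in the gas phase, 5.1 kcal/mol, and that of partner B, 5.7 kcal/mol, are about the same. Against that distortion stands an electronic interaction energy of -12.9 kcal/mol between the two distorted partners at the transition state at B3LYP-D3(BJ)/def2-SVP in the gas phase. The whole ring closure comes with a reaction energy of -72.8 kcal/mol at ωB97M-V/def2-TZVP//B3LYP-D3(BJ)/def2-SVP in the gas phase, in electronic energy, between the minima at the two ends of the path. Last question: how high is the climb? Level after level on the same structures (the saddle point and the minima on both sides, from B3LYP-D3(BJ)/def2-SVP), the barrier in electronic energy above the complex of the two partners in the gas phase reads 2.3 kcal/mol at B3LYP-D3(BJ)/def2-SVP, 4.5 kcal/mol at B3LYP/6-31G(d), 2.2 kcal/mol at B3LYP-D3(BJ)/6-31G(d), 4.0 kcal/mol at ωB97X-D/def2-SVP and 4.1 kcal/mol at ωB97M-V/def2-TZVP. The blind forecast of 11.0 kcal/mol for the barrier in electronic energy above the complex of the two partners at ωB97M-V/def2-TZVP//B3LYP-D3(BJ)/def2-SVP in the gas phase lies 6.9 kcal/mol over the calculated value.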